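`Fc1ccc([NH2+:9][BH3-:3])cc1.C[N:5]=[CH2:6]>>Fc1ccc([NH:9][BH2:3])cc1.C[NH:5][CH3:6]`

`CC(C)(C)[NH2+:9][BH3-:3].C[N:5]=[CH2:6]>>CC(C)(C)[NH:9][BH2:3].C[NH:5][CH3:6]`

The pair shown is made of two reactions of a single class: from left to right as drawn, a transfer of two hydrogens from an amine borane to an imine each time.

Both reactions have the same imine on the left-hand side, with a double bond between C6 and N5 and a methyl group on N5, and the same dimethylamine on the right-hand side. The other molecule on the left is the amine borane: N9 is bonded to B3, with a formal plus charge on N9, a formal minus charge on B3, two hydrogens on N9 and three on B3. On the right stands its uncharged counterpart, with one hydrogen on N9 and two on B3. The right-hand side has two bonds that the left-hand side lacks, H9-N5 and H3-C6, and two are gone, H9-N9 and B3-H3. C6-N5 drops to a single bond. The one changed group is the one on N9, an atom whose bonds change, and it sits directly on that atom on both sides. In the 4-fluorophenyl member, N9 carries a benzene ring through one ring carbon, and the fluorine stands further off, at the opposite end of the ring. In the tert-butyl member, N9 carries a carbon that holds three methyl groups.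

For both members the reaction energy is taken between the separate, relaxed molecules of the two sides, right-hand side less left-hand side; lower means more negative or less positive, and a lower member is named only where the two differ by more than 1.0 kcal/mol; the structures of reactants and products were optimised once, at B3LYP-D3(BJ)/def2-SVP, and both levels use them; neither the kind of energy nor the medium changes: each number is an electronic reaction energy in the gas phase.

At B3LYP/def2-SVP the reaction energy of the 4-fluorophenyl member is -36.1 kcal/mol and that of the tert-butyl member -29.9 kcal/mol; the difference comes to 6.2 kcal/mol, and the lower value belongs to the 4-fluorophenyl member.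

The reaction energies at B3LYP-D3(BJ)/def2-SVP are -35.1 kcal/mol (the 4-fluorophenyl member) and -28.7 kcal/mol (the tert-butyl member): the 4-fluorophenyl member is lower in reaction energy by 6.4 kcal/mol.

The difference, the tert-butyl member's reaction energy less the 4-fluorophenyl member's, is what a formal exchange would cost or give: the tert-butyl member's reaction forwards together with the 4-fluorophenyl member's backwards.

As the level changes, the 4-fluorophenyl member's reaction energy shifts by +1.0 kcal/mol, the tert-butyl member's by +1.2 kcal/mol; the difference reads +6.2 kcal/mol at B3LYP/def2-SVP and +6.4 kcal/mol at B3LYP-D3(BJ)/def2-SVP and so changes by 0.2 kcal/mol.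

The count for this class covers 151 pairs built from 125 reactions: one reaction energy shifts by 0.3 kcal/mol and a pair's difference by 0.2 kcal/mol (median sizes); in eight pairs out of ten the difference changes by 0.7 kcal/mol at most; 97 pairs can be ranked at B3LYP/def2-SVP, and at B3LYP-D3(BJ)/def2-SVP the ranking is unchanged in 89, reversed in none and lost, as too close, in 8; this pair is part of that count.

In the case of one more pair from this class, the difference at B3LYP-D3(BJ)/def2-SVP can be put equal to the one at B3LYP/def2-SVP, a rule that is off by 0.7 kcal/mol or less eight times out of ten; in 89 of the 97 ranked pairs the lower member stays the same; the 0.2 kcal/mol of a difference compares with 0.3 kcal/mol for a reaction energy on its own: larger, though not double; the accuracy of either level is not what these counts test.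

The rule, applied to this pair, misses by 0.2 kcal/mol, within the 0.7 kcal/mol allowed; the 4-fluorophenyl member stays the lower member, at B3LYP/def2-SVP and at B3LYP-D3(BJ)/def2-SVP.

How often such an estimate holds was counted on some computed cases of the class; for further cases it may hold less often.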